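Which bonds change in the step `C[Si:6](C)(C)[CH2:8][C:5](c1ccncc1)=[O:1]>>C[Si:6](C)(C)[O:1][C:5](c1ccncc1)=[CH2:8]`, and what barrier does the calculation give for it?

Si6-O1 forms, and Si6-C8 breaks. As drawn, from left to right, this step is a 1,3-shift of a silyl group from carbon to oxygen.

The reactant `C[Si:6](C)(C)[CH2:8][C:5](=[O:1])c1ccncc1` is a ketone. Its carbonyl carbon C5 carries O1 by a double bond, the methylene carbon C8 by a single bond, and a pyridine ring through the ring carbon para to the ring nitrogen. That six-membered ring holds none of the reacting atoms, and its nitrogen bears no substituent. C8 bears two hydrogens and is bonded to C5 and to Si6. Si6 bears three methyl groups, and C8 is its fourth neighbour. O1 has C5 as its one neighbour. The four reacting atoms form an open chain, Si6, C8, C5, O1, with silicon at one end and oxygen at the other. Neither structure carries a formal charge.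

As Si6-C8 breaks and Si6-O1 forms, C8-C5 rises to a double bond and C5-O1 drops to a single bond. The three methyl groups remain on Si6, the two hydrogens remain on C8, and the pyridine ring remains on C5. In the product `[CH2:8]=[C:5]([O:1][Si:6](C)(C)C)c1ccncc1`, O1 now bridges Si6 and C5, and C8 is a terminal methylene end, doubly bonded to C5.

Counted from the reactant at its lowest located minimum: electronic energies, gas phase, geometries from B3LYP-D3(BJ)/def2-SVP throughout. This step's barrier reads 34.2 kcal/mol at B3LYP-D3(BJ)/def2-SVP and 32.7 kcal/mol at B3LYP-D3(BJ)/def2-TZVP, a move by -1.5 kcal/mol. Over 83 steps of the class, computed alike, that change has a median of -1.6 kcal/mol; its middle eight tenths run from -2.1 kcal/mol to -1.2 kcal/mol: this step lies inside that span. For a next step of this class computed alike: add the class's median to the barrier at B3LYP-D3(BJ)/def2-SVP and allow for 0.5 kcal/mol: in eight of ten or more of these steps the sum lay that near the barrier at B3LYP-D3(BJ)/def2-TZVP. For this step the sum is 32.6 kcal/mol and the barrier at B3LYP-D3(BJ)/def2-TZVP 32.7 kcal/mol: 0.1 kcal/mol apart, within the allowance; without the median added the miss is 1.5 kcal/mol; this step is one of the 83 steps counted.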